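`CO[c:3]1o[cH:6][cH:1][cH:2]1.Brc1ccc(C[CH:5]=[O:9])cc1`

The bonds to make are C6-C5 and C3-O9, and the step is drawn as `CO[c:3]1o[cH:6][cH:1][cH:2]1.Brc1ccc(C[CH:5]=[O:9])cc1>>CO[C@@:3]12O[C@@H:6]([CH:1]=[CH:2]1)[C@@H:5](Cc1ccc(Br)cc1)[O:9]2`. The step drawn here, read from left to right, is a hetero-Diels-Alder reaction of a diene with a heterodienophile. On the left stands a furan ring with a methoxy group on C3, and next to it an aldehyde whose carbon C5 carries a benzyl group with a bromine atom on its ring. C3 and C6 are the two ring carbons bonded to the ring oxygen. C6 takes the aldehyde carbon C5, and C3 takes the aldehyde oxygen O9. The other bonds change in the same step: C6-C1 drops to a single bond, C2-C3 drops to a single bond, C5-O9 drops to a single bond, and C1-C2 rises to a double bond. In the product C3 carries three oxygen atoms, and the ring oxygen still links C3 and C6. At the transition state the reacting atoms form a ring of six atoms, and the shape is endo.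

How high does this saddle point stand above the two starting molecules? Does one figure tell the whole of it, or does the figure change with the kind of energy a chemist chooses to quote? Which figure goes in the notebook?

Now for the height: here the level is ωB97M-V/def2-TZVP//B3LYP-D3(BJ)/def2-SVP in the gas phase, energies are told in electronic energy and a barrier is measured from the separated molecules, save where something else is named. The calculation finds a barrier that comes to 12.5 kcal/mol above the separated molecules, in electronic energy at ωB97M-V/def2-TZVP//B3LYP-D3(BJ)/def2-SVP in the gas phase. That is the bare starting figure. The same saddle point can now be read through the other kinds of energy, one at a time. Next on the ladder stands a barrier that comes to 14.6 kcal/mol above the separated molecules, in electronic energy with zero-point energy at ωB97M-V/def2-TZVP//B3LYP-D3(BJ)/def2-SVP in the gas phase. One rung on comes a barrier that comes to 13.7 kcal/mol above the separated molecules, in enthalpy at ωB97M-V/def2-TZVP//B3LYP-D3(BJ)/def2-SVP in the gas phase.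

The free energy of activation is the free-energy difference between the transition state and the starting molecules, and it is the quantity that enters a rate expression. For this saddle point the calculation arrives at a barrier that comes to 29.0 kcal/mol above the separated molecules, in free energy (harmonic, 1 atm) at ωB97M-V/def2-TZVP//B3LYP-D3(BJ)/def2-SVP in the gas phase. The treatment of low modes is a separate choice. With it comes a barrier that comes to 29.6 kcal/mol above the separated molecules, in free energy (low modes after Grimme, 1 atm) at ωB97M-V/def2-TZVP//B3LYP-D3(BJ)/def2-SVP in the gas phase.

One choice remains, the standard state, and both free-energy figures can be restated with it. On the harmonic route stands a barrier that comes to 27.1 kcal/mol above the separated molecules, in free energy (harmonic, 1 M) at ωB97M-V/def2-TZVP//B3LYP-D3(BJ)/def2-SVP in the gas phase. With the low modes treated stands a barrier that comes to 27.7 kcal/mol above the separated molecules, in free energy (low modes after Grimme, 1 M) at ωB97M-V/def2-TZVP//B3LYP-D3(BJ)/def2-SVP in the gas phase.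

Where does the step lead once the new rings are closed? The step has a reaction energy that comes to 5.5 kcal/mol between the minima at the two ends of the path, in electronic energy at B3LYP-D3(BJ)/def2-SVP in the gas phase. It also has a reaction energy that comes to -0.9 kcal/mol between the minima at the two ends of the path, in electronic energy at ωB97M-V/def2-TZVP//B3LYP-D3(BJ)/def2-SVP in the gas phase.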